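Bonds to make and break, by atom label, in `CO[c:7]1[cH:6][cH:3]c(=O)o[cH:2]1.C[C:8]#[C:1]C(F)(F)F>>CO[C:7]1=[CH:6][C@H:3]2C(=O)O[C@@H:2]1[C:1](C(F)(F)F)=[C:8]2C`: C3-C8 and C2-C1 are the new ones, and the rest of the list is changes of order in C3-C6, C6-C7, C7-C2 and C8-C1. As drawn, from left to right, this step is a Diels-Alder reaction of a 2-pyrone with an alkyne.

Take the pyrone alone, `CO[c:7]1[cH:6][cH:3]c(=O)o[cH:2]1`, and walk round its ring: C7, C6, C3, the carbonyl carbon, the ring oxygen, C2, and back to C7. That makes a six-membered ring with four labelled carbons in one chain, running C3, C6, C7, C2. The ends of that chain, C3 and C2, are the atoms that take new bonds. C3 carries a hydrogen and stands directly next to the carbonyl carbon. C2 also carries a hydrogen, and it stands directly on the ring oxygen. Inside the chain, C6 carries a hydrogen and C7 carries the methoxy group. C7 is bonded to C2, so the methoxy group sits one atom in from that end of the chain.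

Now the alkyne, `C[C:8]#[C:1]C(F)(F)F`. Its two reacting atoms are C8 and C1, joined by the triple bond. C8 bears a methyl group and C1 bears a trifluoromethyl group. Reading the pairing off the labels: C8, with its methyl group, bonds to C3, beside the carbonyl carbon. C1, with its trifluoromethyl group, bonds to C2, beside the ring oxygen and the methoxy-bearing C7.

Inside the old chain, C3-C6 drops to a single bond, C7-C2 drops to a single bond, and C6-C7 rises to a double bond. In the alkyne part, C8-C1 goes from a triple bond to a double bond. Nothing breaks as drawn, and the carbonyl carbon and the ring oxygen stay joined.

The product is `CO[C:7]1=[CH:6][C@H:3]2C(=O)O[C@@H:2]1[C:1](C(F)(F)F)=[C:8]2C`. C3 and C2 are now the two bridgeheads, each still carrying its hydrogen. Three bridges of two atoms link them: C6 and C7, with the methoxy group on C7; the carbonyl carbon and the ring oxygen; and C8 and C1, with the methyl and trifluoromethyl groups.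

Energies are electronic, at B3LYP-D3(BJ)/def2-SVP in the gas phase, counted from the complex of the two partners; how far a bond has come means the share made of its change in Wiberg bond order between the path's two ends. The step has a barrier of 24.4 kcal/mol and a reaction energy of -30.8 kcal/mol. The saddle point has C3-C8 at 2.41 Å (bond order 0.25) and C2-C1 at 2.10 Å (bond order 0.39). There the two forming bonds have come 32% of their way on the mean; in its class, 234 steps computed alike, the median is 33% and eight of ten lie between 31% and 35%: this step lies at the lower edge of that span, within a point of its end. Halved at the median of their reaction energies, -32.0 kcal/mol, these steps show a median of 32% at the saddle points of the more downhill half and of 34% in the other half: in this class the bonds have come less far at the saddle points of the more downhill steps; this step is of the less downhill half. Its class beside two others computed alike, in the order of their median reaction energies; each gives that median and the median of how far the bonds have come at the saddle points: 214 steps of the kind a retro-Diels-Alder loss of dinitrogen from the bicyclic adduct of an azine and an alkene: -35.3 kcal/mol, 39%; this step's own class, 234 steps: -32.0 kcal/mol, 33%; 37 steps of the kind a five-centre loss of nitrous acid from a nitroalkane: +18.9 kcal/mol, 61%. Eight of ten or more of the steps of this step's class keep within 2 points of its median; allow for as much on a next step of the class; less far the more downhill that next step is.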